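`C/[N:1]=[CH:5]/[CH:7]=[N+:2]=[N-:3]>>C[n:1]1[cH:5][cH:7][n:2][n:3]1`

`C/[N:1]=[CH:5]/[C:7](Br)=[N+:2]=[N-:3]>>C[n:1]1[cH:5][c:7](Br)[n:2][n:3]1`

Taken from left to right as drawn, the one reaction is a ring closure of an alpha-diazoimine to a 1,2,3-triazole and so is the other.

The hydrogen member and the bromo member share one open chain on the left-hand side and one ring skeleton on the right. On the left of each stands a methyl group on N1, N1 double-bonded to C5, C5 joined to C7, and C7 carrying the diazo end, with a formal positive charge on N2 and a formal negative charge on N3. On the right stands a five-membered ring of N1, C5, C7, N2 and N3, with those formal charges gone. N1-N3 is the new bond, and it closes the ring. No bond is broken outright. With the ring drawn in alternating bonds, C5-C7 rises to a double bond, and N1-C5 and C7-N2 each drop to a single bond. The hydrogen member has hydrogen on C7, and the bromo member has bromine there, on each side of the arrow. C7 is itself an atom whose bonds change, and it stands two bonds from N1 and two bonds from N3.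

Structures are not part of the comparison: reactants and products are those optimised at B3LYP-D3(BJ)/def2-SVP for both levels; lower means more negative or less positive, and a lower member is named only where the two differ by more than 1.0 kcal/mol; only the level changes; the reaction energies stay electronic and in the gas phase; both reaction energies are defined alike: the difference between the reactant and the product, each at its lowest located minimum, with the left-hand side subtracted.

Taken at B3LYP-D3(BJ)/def2-SVP, the reaction energy is -22.2 kcal/mol in the hydrogen member's case and -25.4 kcal/mol in the bromo member's; the two differ by 3.2 kcal/mol, with the bromo member the lower.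

The hydrogen member's reaction energy at B3LYP-D3(BJ)/def2-TZVP amounts to -19.9 kcal/mol, the bromo member's to -23.4 kcal/mol, so that the bromo member lies 3.5 kcal/mol lower.

On paper, the bromo member's reaction forwards and the hydrogen member's backwards add up to an exchange, whose energy is the bromo member's reaction energy less the hydrogen member's.

On going from B3LYP-D3(BJ)/def2-SVP to B3LYP-D3(BJ)/def2-TZVP the reaction energy of the hydrogen member shifts by +2.3 kcal/mol, the one of the bromo member by +2.0 kcal/mol: the difference goes from -3.2 kcal/mol to -3.5 kcal/mol, a change of 0.3 kcal/mol.

From 31 reactions of this class 31 pairs were formed and counted: this change of level shifts a reaction energy by 2.3 kcal/mol and the difference within a pair by 0.3 kcal/mol, median sizes; in eight pairs out of ten the difference changes by at most 0.8 kcal/mol; for the 23 pairs that can be ranked at B3LYP-D3(BJ)/def2-SVP, the ranking at B3LYP-D3(BJ)/def2-TZVP is the same in 23, reversed in none and too close to call in none; this pair was itself counted.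

In the case of one more pair from this class, carry the difference at B3LYP-D3(BJ)/def2-SVP over unchanged; eight times out of ten the difference at B3LYP-D3(BJ)/def2-TZVP lies within 0.8 kcal/mol of that; of the 23 ranked pairs the ranking survives in 23; one reaction energy alone shifts by 2.3 kcal/mol in the median, at least double the 0.3 kcal/mol of a difference; the counts compare one setting with the other and give no verdict on either level.

This pair: a change of 0.3 kcal/mol in the difference, within the 0.8 kcal/mol that covers eight pairs in ten; the ranking is the same both times: the bromo member lies lower at B3LYP-D3(BJ)/def2-SVP and at B3LYP-D3(BJ)/def2-TZVP.

How often such an estimate holds was counted on some computed cases of the class; for further cases it may hold less often.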